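Which bonds change when this ring opens, and how high is the barrier?

Here is the reaction as drawn: `CO[C:3]1=[C:6](OC)[C@@H:4](F)[C:8]1=O>>CO[C:3](/[C:6](OC)=[CH:4]/F)=[C:8]=O`.

As drawn, from left to right, this step is an electrocyclic ring opening of a cyclobutenone to a vinylketene.

Begin with the groups on and beside the reacting atoms. The reactant, `CO[C:3]1=[C:6](OC)[C@@H:4](F)[C:8]1=O`, has a ring of four carbon atoms, joined as C3 to C6, C6 to C4, C4 to C8 and C8 back to C3. C3 and C6 are linked by the double bond of the ring, and each of them carries a methoxy group through its oxygen. C4 is the one saturated ring atom: it bears a fluorine and a hydrogen, and it is a stereocentre as drawn. C8 is the carbonyl carbon, with its oxygen doubly bonded and ring bonds to C3 and C4.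

Now read across the arrow. One bond breaks: C8-C4, the ring bond between the carbonyl carbon and the carbon that bears fluorine. With it the ring is gone, and the product, `CO[C:3](=[C:8]=O)/[C:6](=[CH:4]/F)OC`, is an open chain. Three bonds change order, and the drawn structures show each change. C8-C3 rises to a double bond, C6-C4 rises to a double bond, and C3-C6 drops to a single bond. New in the product are two units: the ketene unit, in which C8 now bears double bonds to C3 and to its oxygen, and the vinyl end, in which C4 bears its fluorine and hydrogen and is doubly bonded to C6. C3 and C6 keep their methoxy groups.

Counted from the minimum at the reactant end of the path; in this class one molecule passes through the saddle point; all at B3LYP-D3(BJ)/def2-SVP, geometries and harmonic frequencies too, as an ideal gas at 298.15 K and 1 atm.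

The Gibbs free energy of activation is the electronic barrier plus the changes in zero-point energy and thermal enthalpy, plus the entropy term, which is minus the temperature times the change in entropy.

This reaction's barrier: 27.2 kcal/mol in electronic energy, 26.5 kcal/mol in free energy; the correction is -0.7 kcal/mol.

96 reactions counted for the class: a median correction of -1.4 kcal/mol, four in five between -2.0 kcal/mol and -1.0 kcal/mol; here it lies over that range.

What to try on a further reaction of the class: take off 1.4 kcal/mol, allow a margin of 0.6 kcal/mol; at least four cases in five stayed inside that.

For this reaction the median correction gives 25.8 kcal/mol, the computed barrier 26.5 kcal/mol: a gap of 0.7 kcal/mol, outside the margin.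

How often such an estimate holds was counted on some computed cases of the class; for further cases it may hold less often.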